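`CC(C)(C)[C+]([CH:9]=[CH2:5])/[CH:7]=[CH:3]/Cl`

Bonds first: what has to be made and broken among C3, C5, C7 and C9 in `CC(C)(C)[C+]([CH:9]=[CH2:5])/[CH:7]=[CH:3]/Cl>>CC(C)(C)C1=[CH:7][C@@H:3](Cl)[CH2:5][CH+:9]1`? As drawn, from left to right, this step is a 4 pi electrocyclic ring closure of a pentadienyl cation. Now take the left-hand structure piece by piece. What is this molecule? It is an open-chain cation, and its formal positive charge stands on an unlabelled central carbon that bears three groups. One is a tert-butyl group. Another is a vinyl group, with C9 joined to the central carbon and C5 as its terminal methylene. The third is a chlorovinyl group, with C7 joined to the central carbon and C3 at its end, bearing one chlorine and one hydrogen. Across that double bond, the chlorine is drawn trans to the central carbon. Count along the chain and you meet five carbons: C5, C9, the central carbon, C7 and C3. Which atoms have to meet? The two ends, C5 and C3. So C5-C3 forms, and that is the one new bond. Does anything break? Look at the two double bonds: C5-C9 drops to a single bond, and C7-C3 drops to a single bond. Each pair of atoms stays bonded, so no bond breaks in this step. What do you have on the right? A five-membered ring, closed by C5-C3. C3 is now a stereocentre carrying chlorine and hydrogen, C5 is a ring methylene, the ring carbon with the tert-butyl group has a double bond to C7, and the formal positive charge stands on C9. Counted from the reactant at its lowest located minimum: electronic energies, gas phase, geometries from B3LYP-D3(BJ)/def2-SVP throughout. 10.3 kcal/mol at M06-2X/def2-TZVP, 9.2 kcal/mol at ωB97M-V/def2-TZVP: this step's barrier moves by -1.1 kcal/mol between the two. Of its class 188 steps are computed alike: for them that move has a median of -1.2 kcal/mol, and eight of ten lie between -1.7 kcal/mol and -0.8 kcal/mol: this step lies inside that span. What to allow for on a next step of this class computed alike: 0.5 kcal/mol around the barrier at M06-2X/def2-TZVP with the class's median added, as in eight of ten or more of these steps. For this step the sum is 9.1 kcal/mol and the barrier at ωB97M-V/def2-TZVP 9.2 kcal/mol: 0.1 kcal/mol apart, within the allowance; taken as it is, the barrier at M06-2X/def2-TZVP misses that at ωB97M-V/def2-TZVP by 1.1 kcal/mol; this step is one of the 188 steps counted.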